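How high is the barrier of the step `C[N+:9]([B-:6](F)(F)[CH2:7][C:5](c1ccco1)=[CH2:4])=[CH2:1]>>C[N:9]([B:6](F)F)[CH2:1][CH2:4][C:5](c1ccco1)=[CH2:7]`, and how does its value depend on the kind of energy quoted?

C4-C1 forms and C7-B6 breaks. C5-C7 rises to a double bond, C4-C5 drops to a single bond, and N9-C1 drops to a single bond. The step drawn here, read from left to right, is a transfer of the allyl group from boron to the imine carbon within the adduct of an allylborane with an imine, over a ring of six, giving an aminoborane. In the reactant, B6 carries two fluorine atoms, N9 and C7, and C5 carries the furan ring. In the product, B6 keeps its two fluorine atoms and N9, the chain runs N9, C1, C4, C5, and the furan ring stays on C5. The formal charges on B6 and N9 in the reactant are absent from the product. At the saddle point the reacting atoms form a ring of six atoms, a chair.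

How much energy does it take to reach that saddle point? Does the figure stay the same from one kind of energy to the next?

The level is ωB97M-V/def2-TZVP//B3LYP-D3(BJ)/def2-SVP in the gas phase, the energies are given in electronic energy and a barrier is counted from the reactant at its lowest located minimum, unless something else is named. In these terms the calculation finds a 7.0 kcal/mol barrier in electronic energy above the reactant at its lowest located minimum at ωB97M-V/def2-TZVP//B3LYP-D3(BJ)/def2-SVP in the gas phase.

Now the kinds of energy in turn. Zero-point energy is the vibrational energy that a molecule keeps even in its lowest vibrational state. The step then carries a 7.3 kcal/mol barrier in electronic energy with zero-point energy above the reactant at its lowest located minimum at ωB97M-V/def2-TZVP//B3LYP-D3(BJ)/def2-SVP in the gas phase. Going from electronic energy to electronic energy with zero-point energy at B3LYP-D3(BJ)/def2-SVP in the gas phase moves the barrier, counted from the reactant at its lowest located minimum, by 0.3 kcal/mol: the two values count as about the same.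

Enthalpy is next in line. For this saddle point the computed value is a 6.5 kcal/mol barrier in enthalpy above the reactant at its lowest located minimum at ωB97M-V/def2-TZVP//B3LYP-D3(BJ)/def2-SVP in the gas phase. Going from electronic energy to enthalpy at B3LYP-D3(BJ)/def2-SVP in the gas phase moves the barrier, counted from the reactant at its lowest located minimum, by 0.5 kcal/mol: the two values count as about the same.

Free energy is the next stop, and here the step has an 8.6 kcal/mol barrier in free energy (harmonic, 1 atm) above the reactant at its lowest located minimum at ωB97M-V/def2-TZVP//B3LYP-D3(BJ)/def2-SVP in the gas phase. Going from electronic energy to free energy (harmonic, 1 atm) at B3LYP-D3(BJ)/def2-SVP in the gas phase raises the barrier, counted from the reactant at its lowest located minimum, by 1.6 kcal/mol.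

The low modes are the next point to settle. A second treatment of them yields an 8.2 kcal/mol barrier in free energy (low modes after Grimme, 1 atm) above the reactant at its lowest located minimum at ωB97M-V/def2-TZVP//B3LYP-D3(BJ)/def2-SVP in the gas phase. Going from electronic energy to free energy (low modes after Grimme, 1 atm) at B3LYP-D3(BJ)/def2-SVP in the gas phase raises the barrier, counted from the reactant at its lowest located minimum, by 1.2 kcal/mol.

Last comes the standard state. The harmonic treatment now gives an 8.6 kcal/mol barrier in free energy (harmonic, 1 M) above the reactant at its lowest located minimum at ωB97M-V/def2-TZVP//B3LYP-D3(BJ)/def2-SVP in the gas phase. Beside it stands an 8.2 kcal/mol barrier in free energy (low modes after Grimme, 1 M) above the reactant at its lowest located minimum at ωB97M-V/def2-TZVP//B3LYP-D3(BJ)/def2-SVP in the gas phase.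

Where does the step lead? The path has a -23.3 kcal/mol reaction energy in electronic energy between the minima at the two ends of the path at ωB97M-V/def2-TZVP//B3LYP-D3(BJ)/def2-SVP in the gas phase. The geometry method finds a -22.5 kcal/mol reaction energy in electronic energy between the minima at the two ends of the path at B3LYP-D3(BJ)/def2-SVP in the gas phase.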